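`C[C:2](=[O:6])[CH2:8][B:5](Cl)Cl>>C[C:2]([O:6][B:5](Cl)Cl)=[CH2:8]`

`CS[B:5](SC)[CH2:8][C:2](C)=[O:6]>>CS[B:5](SC)[O:6][C:2](C)=[CH2:8]`

Each of the two reactions drawn here, read from left to right, is a 1,3-shift of boron from carbon to oxygen in an alpha-boryl ketone.

The single change between the two structures lies on boron: the chloro member carries two chlorine atoms on B5, and the methylthio member carries two methylthio groups there, each attached through its sulfur atom. B5 is itself a reacting atom, the one at which a bond forms and another breaks, and the changed groups are bonded directly to it. Each reactant is a ketone: C2 bears a methyl group, the carbonyl oxygen O6 and the methylene carbon C8, and C8 is bonded to the three-coordinate boron B5. In both reactions, the B5-O6 bond forms and the B5-C8 bond breaks. C8-C2 rises to a double bond, and C2-O6 drops to a single bond. Each product is a boron enolate: O6 links B5 to C2, and C8 is a terminal methylene end. The two groups on B5 stay attached to boron.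

Two barriers that lie 1.0 kcal/mol or less apart count as too close to call; all barriers here are electronic energies from one level, B3LYP-D3(BJ)/def2-SVP; the energies in both media rest on the geometries optimised in the gas phase; either member's barrier starts from the reactant at its lowest located minimum. In the gas phase the calculation gives 13.3 kcal/mol for the chloro member and 27.7 kcal/mol for the methylthio member; the chloro member's is the lower by 14.4 kcal/mol. In a conductor-like polarizable continuum model of toluene one finds a barrier of 12.3 kcal/mol for the chloro member and of 26.6 kcal/mol for the methylthio member; the chloro member's is the lower by 14.3 kcal/mol. The chloro member's barrier moves by -1.0 kcal/mol from the gas phase to the conductor-like model of toluene, the methylthio member's by -1.1 kcal/mol; taken as the methylthio member's barrier less the chloro member's, the gap is +14.4 kcal/mol in the gas phase and +14.3 kcal/mol in the conductor-like model of toluene, a move of 0.1 kcal/mol. For the 30 pairs counted in this class, which 35 reactions make up, a barrier's move has a median size of 0.5 kcal/mol, a gap's move one of 0.3 kcal/mol, and eight of ten gaps move by no more than 0.8 kcal/mol; where the gap is called in the gas phase, in 23 pairs, the order holds in the conductor-like model of toluene in 22, turns in none and is too close to call in 1; the class's count takes in this pair too. If a further pair of this class is in question, the gap in the gas phase carries over to the conductor-like model of toluene as it is, within 0.8 kcal/mol in eight cases of ten; against a gap's 0.3 kcal/mol, a barrier's own median move is 0.5 kcal/mol: more, but not twice as much; none of these numbers says how accurate the continuum model is. The gap of this pair moves by 0.1 kcal/mol, which lies within the 0.8 kcal/mol that covers eight cases of ten; and the order stands: the lower barrier is the chloro member's in the gas phase and in the conductor-like model of toluene.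

How often such an estimate holds was counted on some computed cases of the class; for further cases it may hold less often.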